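`O=[S@:4]1[CH2:8][CH:5]=[CH:2][C@H:1](c2ccccc2Cl)[O:9]1`

Notes to self on this sultine. C1 carries the ortho-chlorophenyl group and is bonded to the ring oxygen O9. O9 is bonded to S4, which also holds a second oxygen as a double bond. S4 is bonded to C8, a methylene end, and C8 to C5. C5 and C2 share the ring double bond, and C2 is joined to C1, so the ring has six atoms.

The reaction as drawn: `O=[S@:4]1[CH2:8][CH:5]=[CH:2][C@H:1](c2ccccc2Cl)[O:9]1>>O=[S:4]=[O:9].Clc1ccccc1/[CH:1]=[CH:2]\[CH:5]=[CH2:8]`

As drawn, from left to right, this step is a retro-hetero-Diels-Alder loss of sulfur dioxide from a sultine to a diene.

C8-S4 and C1-O9 break. C5-C2 drops to a single bond, C8-C5 and C2-C1 rise to a double bond, and O9-S4 gains double-bond character.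

How hard should this be? The forecaster reasoned that carbon-oxygen and carbon-sulfur bonds in such a ring would be weak and polar. It reasoned that the aryl ring would stabilise the heterolytic character of the benzylic C1-O9 bond in the transition state. The forecaster thought the ortho chlorine would press on C1 and that ring opening would relieve this a little. These features should lower the barrier.

And the energy of the whole step? The forecaster argued that the two lost sigma bonds would be repaid by the new sulfur-oxygen double bond and the diene's conjugation with the aryl ring. It thought the cis arrangement at the C1-C2 double bond would cost some energy. On balance the products should lie below the sultine.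

Energies are given in electronic energy at ωB97M-V/def2-TZVP//B3LYP-D3(BJ)/def2-SVP in the gas phase, unless something else is named, and a barrier is counted from the reactant at its lowest located minimum.

The calculation finds a barrier of 29.8 kcal/mol in electronic energy above the reactant at its lowest located minimum at ωB97M-V/def2-TZVP//B3LYP-D3(BJ)/def2-SVP in the gas phase.

The blind forecast of 25.0 kcal/mol for the barrier in electronic energy above the reactant at its lowest located minimum at ωB97M-V/def2-TZVP//B3LYP-D3(BJ)/def2-SVP in the gas phase came out 4.8 kcal/mol too low.

Now the starting point. The minimum at the reactant end of the path is a zero of its own, and counted from there the path has a barrier of 29.8 kcal/mol in electronic energy above the minimum at the reactant end of the path at ωB97M-V/def2-TZVP//B3LYP-D3(BJ)/def2-SVP in the gas phase.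

Next, the level of theory. The barrier in electronic energy above the reactant at its lowest located minimum in the gas phase, always with the saddle point and the minima on both sides as optimised at B3LYP-D3(BJ)/def2-SVP, comes to 24.6 kcal/mol at B3LYP-D3(BJ)/def2-SVP, 19.7 kcal/mol at B3LYP-D3(BJ)/def2-TZVP, 28.5 kcal/mol at ωB97X-D/def2-TZVP and 29.8 kcal/mol at ωB97M-V/def2-TZVP.

Set against the level that made the geometries, in electronic energy in the gas phase, the change from B3LYP-D3(BJ)/def2-SVP to B3LYP-D3(BJ)/def2-TZVP//B3LYP-D3(BJ)/def2-SVP lowers the barrier, counted from the reactant at its lowest located minimum, by 4.9 kcal/mol.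

In electronic energy in the gas phase, the change from B3LYP-D3(BJ)/def2-SVP to ωB97X-D/def2-TZVP//B3LYP-D3(BJ)/def2-SVP raises the barrier, counted from the reactant at its lowest located minimum, by 3.9 kcal/mol.

Last, where the step leads. This step carries a 7.1 kcal/mol reaction energy in electronic energy between the minima at the two ends of the path at ωB97M-V/def2-TZVP//B3LYP-D3(BJ)/def2-SVP in the gas phase.

The path also has a 9.3 kcal/mol reaction energy in electronic energy between the minima at the two ends of the path at B3LYP-D3(BJ)/def2-SVP in the gas phase.

The two sides show an 8.3 kcal/mol reaction energy in electronic energy between the separate, relaxed molecules of the two sides at ωB97M-V/def2-TZVP//B3LYP-D3(BJ)/def2-SVP in the gas phase.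

The blind forecast of -4.0 kcal/mol for the reaction energy in electronic energy between the separate, relaxed molecules of the two sides at ωB97M-V/def2-TZVP//B3LYP-D3(BJ)/def2-SVP in the gas phase came out 12.3 kcal/mol too low.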